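A: Take one starting structure, `CCO[C:9]([CH2:4][CH2:7][CH:5]=[CH2:8])=[CH2:2]`, and two rival paths out of it. Both paths run the same labelled reaction, `CCO[C:9]([CH2:4][CH2:7][CH:5]=[CH2:8])=[CH2:2]>>CCO[C:9](=[CH2:4])[CH2:2][CH2:8][CH:5]=[CH2:7]`. Read without its labels, the product is the reactant again, `C=CCCC(=C)OCC`.

B: Walk me through the reactant before we compare anything. What is joined to what?

A: C9 carries the ethoxy group and is double-bonded to the methylene end C2. From C9 a chain runs through C4 and C7 to C5, and C5 is double-bonded to the methylene end C8. In the product, C9 still carries the ethoxy group, but its double bond goes to C4. The chain now runs through C2 and C8 to C5, and C5 is double-bonded to C7.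

B: Which bonds does that change?

A: C8-C2 forms and C7-C4 breaks. C5-C7 rises to a double bond, and so does C4-C9. C8-C5 drops to a single bond, and so does C9-C2.

B: And the second path?

A: It has that same list of bonds. The two paths differ by name. The reacting atoms C2, C9, C4, C7, C5 and C8 form a ring of six atoms at the transition state, and that ring is a chair on one path and a boat on the other.

B: Then the bond list cannot separate them, and the questions are open. How long are the two changing bonds at each transition state? How high is each barrier, counted from the shared reactant? Where do the two transition states differ?

A: Geometry comes first. The optimised chair structure has lengths of 2.04 Å for C8-C2 and 2.01 Å for C7-C4 at the chair transition state. Its boat counterpart has lengths of 2.17 Å for C8-C2 and 2.12 Å for C7-C4 at the boat transition state.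

B: How far along the path do those structures stand?

A: One convention is needed here: charges are IAO charges and bond orders are Wiberg bond orders in the IAO basis, at B3LYP-D3(BJ)/def2-SVP. With that in place, the transition state is central in both paths.

B: Now the energies, please.

A: The convention for those is this: what follows is electronic energy at ωB97M-V/def2-TZVP on geometries from B3LYP-D3(BJ)/def2-SVP in the gas phase wherever nothing else is named, with each barrier counted from the reactant at its lowest located minimum. In the calculation, going from the chair path to the boat path raises the barrier in electronic energy above the reactant at its lowest located minimum at ωB97M-V/def2-TZVP//B3LYP-D3(BJ)/def2-SVP in the gas phase by 5.7 kcal/mol, from 41.0 kcal/mol to 46.7 kcal/mol.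

B: What is the verdict on the pair?

A: The chair path is favoured over the boat path, of the paths computed.

B: And the overall reaction, given that both sides are drawn alike?

A: Here the reaction energy in electronic energy between the separate, relaxed molecules of the two sides at ωB97M-V/def2-TZVP//B3LYP-D3(BJ)/def2-SVP in the gas phase on the chair path, -0.1 kcal/mol, and that on the boat path, 0.0 kcal/mol, are about the same.

B: Set the transition states side by side, one bond at a time. What about the new bond?

A: For that bond, C8-C2 at the chair transition state, 2.04 Å, is shorter than that bond at the boat transition state, 2.17 Å.

B: And the bond that breaks?

A: There, C7-C4 at the boat transition state, 2.12 Å, is longer than that bond at the chair transition state, 2.01 Å.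

B: What about the charges on the four carbons at those two bonds?

A: In the calculation, the two paths are about the same in the charge on C8, the charge on C7, the charge on C4 and the charge on C2, all at the transition state.

B: How does the gap look at the level used for the geometries?

A: From that calculation, the barrier in electronic energy above the reactant at its lowest located minimum at B3LYP-D3(BJ)/def2-SVP in the gas phase on the boat path, 40.9 kcal/mol, is higher than that on the chair path, 35.8 kcal/mol.

B: Does the C7-C4 distance at the transition state go with the barrier?

A: In this pair the lower barrier in electronic energy above the reactant at its lowest located minimum at ωB97M-V/def2-TZVP//B3LYP-D3(BJ)/def2-SVP in the gas phase goes with the shorter C7-C4 distance at the transition state.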